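Take a look at the two partners as drawn, and start with the groups on the reacting atoms. In `C/[N:3]=[N+:2](\C)[N-:5]C(C)=O` you have a chain of three nitrogens, N5, N2 and N3. N5 carries the acetyl group and the formal negative charge. N2, the middle atom, carries a methyl group and the formal positive charge. N3 carries the other methyl group and is double-bonded to N2. In `C/[CH:8]=[CH:4]/CC#N` the alkene carbons are C4 and C8: C8 bears a methyl group, and C4 bears a cyanomethyl group.

Here is the whole step, with the reacting atoms labelled: `CC(=O)[N-:5]/[N+:2](C)=[N:3]/C.C/[CH:8]=[CH:4]/CC#N>>CC(=O)[N:5]1[N:2](C)[N:3](C)[C@H:4](CC#N)[C@H:8]1C`

The step drawn here, read from left to right, is a 1,3-dipolar cycloaddition of an azimine to an alkene.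

Now compare the two sides. Two bonds form, N3-C4 and N5-C8. N3-N2 drops to a single bond, and C4-C8 drops to a single bond. The product holds a five-membered ring of three nitrogens and two carbons, and it carries no formal charges. The acetyl group and the cyano group look the same on both sides. The transition state in this calculation has the exo shape.

You need two conventions for what comes next. Here, energies are given in electronic energy at B3LYP-D3(BJ)/def2-SVP in the gas phase, unless something else is named, and a barrier is counted from the complex of the two partners. Also, the bond orders are of Wiberg's kind, in the IAO basis.

Now you can follow the path. Where does the transition state lie? The transition state comes at 56% of the stretch of the path in which the bonds change. Turn to the two new bonds, N3-C4 and N5-C8: at 56% of the stretch of the path in which the bonds change the electronic energy at B3LYP-D3(BJ)/def2-SVP in the gas phase is 18.8 kcal/mol above the complex of the two partners, with N3-C4 at 2.11 Å (bond order 0.41), N5-C8 at 2.05 Å (0.42). And how far have the bond changes come at this saddle point? Judged by how far the bond changes have come, the transition state is central. Which of the two new bonds has come further there? At the transition state, N5-C8 and N3-C4 are about equally far along.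

How high is the climb? For the climb you get a barrier in electronic energy above the complex of the two partners at B3LYP-D3(BJ)/def2-SVP in the gas phase that comes to 18.8 kcal/mol. Right beside it stands a barrier in electronic energy above the complex of the two partners at ωB97M-V/def2-TZVP//B3LYP-D3(BJ)/def2-SVP in the gas phase that comes to 23.6 kcal/mol.

Do N3-C4 and N5-C8 change together, or one after the other? Along the path N5-C8 and N3-C4 change together. And where does each of them pass its midpoint? N3-C4 is half changed at 62% of the stretch of the path in which the bonds change, and N5-C8 is half changed at 61% of that stretch. The path has a single stage.

Now look again at N3-C4 and N5-C8: at 99% of the stretch of the path in which the bonds change the electronic energy at B3LYP-D3(BJ)/def2-SVP in the gas phase is 13.4 kcal/mol below the complex of the two partners, with N3-C4 at 1.55 Å (bond order 0.95), N5-C8 at 1.58 Å (0.90). At 99% of that stretch the path is not yet at its end: the energy there lies 9.0 kcal/mol above the minimum at the product end of the path. The calculation gives a reaction energy of -22.4 kcal/mol in electronic energy between the minima at the two ends of the path at B3LYP-D3(BJ)/def2-SVP in the gas phase.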